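How does putting an ethoxy group in the place of a 1,3-dioxolan-2-yl group on the aryl ring affect the loss of carbon monoxide from `CCOc1ccccc1[C:2]1=[CH:3][C:5](=[O:7])[C:4](=[O:8])[O:6]1` and `O=C1C=C(c2ccccc2C2OCCO2)OC1=O`?

Two bonds break, O6-C4 and C4-C5, and C4 leaves with O8 as carbon monoxide. C4-O8 rises to a triple bond. O6 stays on C2, and O6-C2 rises to a double bond. C3-C2 drops to a single bond, and C5-C3 rises to a double bond. O7 stays on C5, and the ring opens to a chain. These changes are drawn alike in the two members.

The varied group stands on the aryl ring that C2 carries. The ring carbon bonded to C2 has no group of its own, and its neighbour bears the ethoxy or the 1,3-dioxolan-2-yl group. Between the group and C2 lie two ring carbons, which places the group further off from the reacting atoms, on none of them and next to none of them.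

Three questions are open. How high is the barrier in each member? How far have O6-C4 and C4-C5 come at the transition state, and how evenly? Where does each step end?

The barrier comes from the energies, and energies are given in electronic energy at ωB97M-V/def2-TZVP//B3LYP-D3(BJ)/def2-SVP in the gas phase, unless something else is named, and a barrier is counted from the reactant at its lowest located minimum. In the calculation, going from the 1,3-dioxolan-2-yl member to the ethoxy member raises the barrier in electronic energy above the reactant at its lowest located minimum at ωB97M-V/def2-TZVP//B3LYP-D3(BJ)/def2-SVP in the gas phase by 1.8 kcal/mol, from 29.1 kcal/mol to 30.9 kcal/mol.

For the transition states, by bond order is meant the Wiberg bond order in the IAO basis, by charge the IAO charge, at B3LYP-D3(BJ)/def2-SVP. The bonds to ask about are the two that break, O6-C4 and C4-C5, and the atoms to ask about are the three they join, O6, C4 and C5. Taking these bonds and atoms in both members, the two members are about the same in the mean share of their change in bond order that the two breaking bonds have made, the charge on O6, the charge on C4, the charge on C5 and the synchronicity, all at the transition state. Setting the two breaking bonds against each other, O6-C4 is further along than C4-C5 at the transition state of the 1,3-dioxolan-2-yl member. As for the position of the saddle point on the path, the transition state is late in both members.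

The step ends in carbon monoxide and the open chain, `CCOc1ccccc1C(=O)C=C=O` for the ethoxy member and `O=C=CC(=O)c1ccccc1C1OCCO1` for the 1,3-dioxolan-2-yl member. For the energy of the whole step, the reaction energy in electronic energy between the separate, relaxed molecules of the two sides at ωB97M-V/def2-TZVP//B3LYP-D3(BJ)/def2-SVP in the gas phase for the ethoxy member, 16.6 kcal/mol, is higher than that for the 1,3-dioxolan-2-yl member, 14.4 kcal/mol.

A final pair of numbers comes from the method that gave the geometries. The 1,3-dioxolan-2-yl member there has a 29.9 kcal/mol barrier in electronic energy above the reactant at its lowest located minimum at B3LYP-D3(BJ)/def2-SVP in the gas phase for the 1,3-dioxolan-2-yl member. The ethoxy member shows a 30.9 kcal/mol barrier in electronic energy above the reactant at its lowest located minimum at B3LYP-D3(BJ)/def2-SVP in the gas phase for the ethoxy member.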